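Student: My barrier for this ring opening carries one level's name; what does the same saddle point give at the other levels?

Tutor: Let us begin with the structures as drawn. The reactant `[H]/N=C1/[CH-:1][C:3](C)(C)[N+:6]1=C` is a four-membered ring. C3 carries two methyl groups and is bonded on one side to C1, which bears a hydrogen and a formal negative charge, and on the other side to N6, which bears a formal positive charge and an exocyclic methylene group. The fourth ring atom is a carbon with an exocyclic imine group, and it joins C1 to N6.

In the product `[H]/N=C(/[CH:1]=[C:3](C)C)[N:6]=C` there is no ring and there are no formal charges. C3-N6 breaks. C3-C1 rises to a double bond. The two methyl groups then sit on one end of a new alkene, and N6 keeps its methylene group and its bond to the imine carbon.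

How high is the climb to the saddle point of this step, and how does that number depend on the level named with it? For the bookkeeping, barriers are counted from the minimum at the reactant end of the path; unless something else is named they are given in electronic energy, in the gas phase, at B3LYP-D3(BJ)/def2-SVP.

The geometries are those of this level, and the other levels are single points on them. Going through the levels by name, with the saddle point and the minima on both sides kept as optimised at B3LYP-D3(BJ)/def2-SVP, the barrier in electronic energy above the minimum at the reactant end of the path in the gas phase comes to 11.3 kcal/mol at B3LYP-D3(BJ)/def2-SVP, 11.0 kcal/mol at B3LYP/def2-SVP and 13.5 kcal/mol at M06-2X/def2-TZVP.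

What does the dispersion term do by itself? Here at B3LYP-D3(BJ)/def2-SVP, in electronic energy, the D3(BJ) dispersion term moves the barrier, counted from the minimum at the reactant end of the path, by 0.3 kcal/mol, which counts as about the same.

And what of the step to the other named level? The calculation finds that in electronic energy in the gas phase, the change from B3LYP-D3(BJ)/def2-SVP to M06-2X/def2-TZVP//B3LYP-D3(BJ)/def2-SVP raises the barrier, counted from the minimum at the reactant end of the path, by 2.2 kcal/mol.

What lies at the product end of the path? The opening has a reaction energy in electronic energy between the minima at the two ends of the path at B3LYP-D3(BJ)/def2-SVP in the gas phase that comes to -42.2 kcal/mol.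

Next, the computed result is a reaction energy in electronic energy between the minima at the two ends of the path at B3LYP/def2-SVP//B3LYP-D3(BJ)/def2-SVP in the gas phase that comes to -43.0 kcal/mol.

The remaining single point yields a reaction energy in electronic energy between the minima at the two ends of the path at M06-2X/def2-TZVP//B3LYP-D3(BJ)/def2-SVP in the gas phase that comes to -42.6 kcal/mol.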